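The step is `COC(OC)[C:2](=[O:1])[CH:6]=[C:9]=[O:8].CO[C:5]#[CH:10]>>COC(OC)[c:2]1[o:1][c:5](OC)[cH:10][c:9](=[O:8])[cH:6]1`, and the bonds O1-C5 and C9-C10 have to be made while no pair of bonded atoms comes apart: what does each molecule bring to them, and how much does the number for the step depend on the way it is calculated?

As drawn, from left to right, this step is a [4+2] cycloaddition of an alpha-oxoketene with an alkyne to a 4H-pyran-4-one.

The molecule on the left, `COC(OC)[C:2](=[O:1])[CH:6]=[C:9]=[O:8]`, holds O1 as the oxygen of a ketone carbonyl at C2. C2 carries a dimethoxymethyl group and is joined by a single bond to C6, a carbon with one hydrogen. C6 is double-bonded to C9, and C9 is double-bonded to O8. The partner, `[CH:10]#[C:5]OC`, is methoxyacetylene: C5 bears the methoxy group, C10 bears one hydrogen, and a triple bond joins the two. In the product, `CO[c:5]1[cH:10][c:9](=[O:8])[cH:6][c:2](C(OC)OC)[o:1]1`, O1-C5 and C9-C10 are new bonds, and they close a six-membered ring of O1, C2, C6, C9, C10 and C5. O1-C2 drops to a single bond, C2-C6 rises to a double bond, and C6-C9 drops to a single bond. C5-C10, a triple bond in the alkyne, is a double bond in the product. C5 now holds O1, the methoxy group and C10; C9 holds C10, C6 and O8.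

The geometries come from B3LYP-D3(BJ)/def2-SVP and stay the same at both levels; all energies are electronic energies in the gas phase; a reaction energy is the difference between the separate, relaxed molecules of the two sides. This step's reaction energy reads -72.1 kcal/mol at B3LYP-D3(BJ)/def2-SVP and -69.0 kcal/mol at ωB97M-V/def2-TZVP; the shift is +3.1 kcal/mol. Within the class, over 277 counted steps, the same change of level shifts the reaction energy by +6.0 kcal/mol in the median, by +4.5 kcal/mol to +7.2 kcal/mol in eight of ten; this step is among those counted and lies under that span. For a further step in this class, the estimate of the reaction energy at ωB97M-V/def2-TZVP is the value at B3LYP-D3(BJ)/def2-SVP plus 6.0 kcal/mol, usually to within 1.5 kcal/mol, that span's farthest reach from its median; it is the shift's spread that the margin measures: how near either level comes to the true value is another matter. For this step the rule yields -72.1 kcal/mol plus 6.0 kcal/mol, that is -66.1 kcal/mol; the calculation at ωB97M-V/def2-TZVP has -69.0 kcal/mol, a gap of 2.9 kcal/mol, outside the margin.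

How often such an estimate holds was counted on some computed cases of the class; for further cases it may hold less often.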